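What the forecaster had in front of it was a drawing: the two starting molecules, the bonds that change, the level of theory and the medium. It had no energy, no length and no charge from the calculation, so it stood where a synthetic chemist stands with a new pair of reagents and a pencil.

The step as drawn is `O=C1CC[N+:6](=[CH2:5])[N-:7]1.C[Se][CH:4]=[CH2:8]>>C[Se][C@H:4]1[CH2:5][N:6]2CCC(=O)[N:7]2[CH2:8]1`.

The step drawn here, read from left to right, is a 1,3-dipolar cycloaddition of an azomethine imine to an alkene.

Partner A is `[CH2:5]=[N+:6]1CCC(=O)[N-:7]1`, which bears C5, N6 and N7, and partner B is `[CH2:8]=[CH:4][Se]C`, which bears C4 and C8.

Reading the drawing, partner A is a five-membered ring. In it, C5 is a methylene carbon on N6, N6 carries the formal plus charge and N7 carries the formal minus charge. N7 is also bonded to the ring carbonyl carbon. Partner B is a small molecule: the methylseleno group stands on C4, and C8 is the bare methylene end of the double bond. Two bonds form, C5-C4 and N7-C8, while C5-N6 and C4-C8 each drop to a single bond. The product has two five-membered rings that share a nitrogen-nitrogen bond. The methylseleno group stays on C4.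

The forecaster reasoned that the ring carbonyl would spread the negative charge and leave C5 a decent electrophile. It reasoned that the selenium lone pair would raise the filled orbital of the alkene, so that the alkene should donate into the dipole. Selenium was expected to ease the barrier a little by taking up partial charge on C4. It thought selenium would make C8 the richer end of the alkene. It reasoned that pairing C8 with the nucleophilic N7 would be a mismatch and that the two new bonds would develop to a comparable degree. The forecaster judged the step strongly exothermic and expected an early transition state with both forming bonds long. It expected the carbon-carbon bond C5-C4 to be a little shorter than the carbon-nitrogen bond N7-C8. The forecaster guessed a figure for the barrier and a figure for each of the two lengths.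

Now the calculation, question by question. The transition state in question has the exo shape. The optimised saddle point has a single imaginary frequency of 426i cm-1, and along the path the bonds change in one stage. Of the stretching of the two forming bonds in the imaginary mode, C5-C4 makes up 69%.

How long are the new bonds at that point? The calculation puts C5-C4 at 2.16 Å at the transition state.

The forecast of 2.22 Å for C5-C4 came out 0.06 Å too long, which counts as a hit.

At the nitrogen end of the new ring, the optimised geometry has N7-C8 at 2.21 Å.

The forecast of 2.38 Å for N7-C8 came out 0.17 Å too long.

For scale, the path finishes with C5-C4 at 1.54 Å at the product end of the path and N7-C8 at 1.45 Å.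

Lengths are one ruler and bond orders are another. For the bonding at the saddle point, the charges are IAO charges and the bond orders are of Wiberg's kind, in the IAO basis, at B3LYP-D3(BJ)/def2-SVP. The new bonds stand there as C5-C4 with a bond order of 0.41 at the transition state and N7-C8 with a bond order of 0.33. The two old double bonds of the drawing appear as C5-N6 with a bond order of 1.35 and C4-C8 with a bond order of 1.51. C5-C4 has covered 41% of the way to its product bond order, and N7-C8 has covered 34% of the way to its product bond order. The two forming bonds have made 38% of their change in bond order on average.

The blind forecast that the transition state would be early holds: the transition state is early.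

Between the two molecules, the calculation assigns a net charge of 0.00 e on partner A at the transition state and a net charge of 0.00 e on partner B at the transition state.

That leaves the energies, which a chemist wants most. What follows is enthalpy at ωB97X-D/def2-TZVP on geometries from B3LYP-D3(BJ)/def2-SVP in the gas phase, with each barrier counted from the separated molecules, wherever nothing else is named. Over the whole step the calculation finds a reaction energy that comes to -39.9 kcal/mol in enthalpy between the separate, relaxed molecules of the two sides at ωB97X-D/def2-TZVP//B3LYP-D3(BJ)/def2-SVP in the gas phase.

What do the orbitals of the separate partners look like? The relevant pair is the HOMO of partner B at -5.7 eV at B3LYP-D3(BJ)/def2-SVP and the LUMO of partner A at -1.7 eV at B3LYP-D3(BJ)/def2-SVP. The gap from the HOMO of partner B to the LUMO of partner A at B3LYP-D3(BJ)/def2-SVP, 4.0 eV, is smaller than the gap from the HOMO of partner A to the LUMO of partner B at B3LYP-D3(BJ)/def2-SVP, 6.4 eV.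

What does it cost to bend the two molecules into shape? The electronic distortion energy of partner A at B3LYP-D3(BJ)/def2-SVP in the gas phase, 14.8 kcal/mol, is larger than that of partner B, 10.3 kcal/mol. The 14.8 kcal/mol of electronic energy to distort partner A, the 10.3 kcal/mol of electronic energy to distort partner B and the electronic interaction energy of -17.3 kcal/mol between them add up to the barrier of 7.8 kcal/mol in electronic energy above the separated molecules at B3LYP-D3(BJ)/def2-SVP in the gas phase.

And how high is the climb for the step itself? It comes with a barrier that comes to 15.1 kcal/mol in enthalpy above the separated molecules at ωB97X-D/def2-TZVP//B3LYP-D3(BJ)/def2-SVP in the gas phase.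

The blind forecast of 13.5 kcal/mol for the barrier in enthalpy above the separated molecules at ωB97X-D/def2-TZVP//B3LYP-D3(BJ)/def2-SVP in the gas phase came out 1.6 kcal/mol too low, which counts as a hit.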